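Three bonds are at stake in `C[CH:8](C)[CH2:2]/[N:4]=[CH:3]\[NH2:6]>>C[CH2:8]C.[H]/[N:6]=[CH:3]/[N:4]=[CH2:2]`: C8-H6 forms, while N6-H6 and C8-C2 break. The drawn reactant `C[CH:8](C)[CH2:2]/[N:4]=[CH:3]\[NH2:6]` can be read along its chain. C8 bears two methyl groups and is bonded to the methylene carbon C2, C2 is bonded to N4, N4 is joined to C3 by a double bond, and C3 carries N6, which holds H6 and one further hydrogen. The hydrogen that moves, H6, starts on N6, and its destination is C8; the two atoms are linked through C3, N4 and C2. One molecule gives two. In `C[CH2:8]C`, C8 has taken up H6, and `[H]/[N:6]=[CH:3]/[N:4]=[CH2:2]` keeps the chain of N6, C3, N4 and C2. The bonding within that chain has to change as well: N6-C3 rises to a double bond, C3-N4 drops to a single bond, and C2-N4 rises to a double bond. The atoms involved run H6, N6, C3, N4, C2, C8 and back to H6, and at the transition state the reacting atoms form a ring of six atoms. The path runs in one stage. Two matters stay open in the drawing: the position of the transition state along the path and its height.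

For the energies that come next, barriers are counted from the minimum at the reactant end of the path; unless something else is named they are given in electronic energy, in the gas phase, at B3LYP-D3(BJ)/def2-SVP. For the bonds, charges are IAO charges and bond orders are Wiberg bond orders in the IAO basis. On the climb, attention goes to the three bonds C8-H6, N6-H6 and C8-C2. 23% into the stretch of the path in which the bonds change, the electronic energy at B3LYP-D3(BJ)/def2-SVP in the gas phase stands at 40.0 kcal/mol above the minimum at the reactant end of the path; C8-H6 is 1.91 Å long (bond order 0.04), N6-H6 is 1.02 Å long (0.84), C8-C2 is 2.06 Å long (0.78).

Where does the transition state lie? The transition state comes at 61% of the stretch of the path in which the bonds change. Judged by how far the bond changes have come, the transition state is central. How high does it stand? The calculation gives a barrier of 64.8 kcal/mol in electronic energy above the minimum at the reactant end of the path at B3LYP-D3(BJ)/def2-SVP in the gas phase. Beside it stands a barrier of 70.5 kcal/mol in electronic energy above the minimum at the reactant end of the path at ωB97M-V/def2-TZVP//B3LYP-D3(BJ)/def2-SVP in the gas phase.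

Beyond the transition state, the atoms to look at are again H6, C8 and N6, with C2 as the carbon that C8 has to part from. 99% into the stretch of the path in which the bonds change, the electronic energy at B3LYP-D3(BJ)/def2-SVP in the gas phase stands at 40.6 kcal/mol above the minimum at the reactant end of the path; C8-H6 is 1.09 Å long (bond order 0.86), N6-H6 is 1.88 Å long (0.05), C8-C2 is 2.66 Å long (0.03). The point at 99% of that stretch is not the path's end: its energy stands 15.5 kcal/mol above the minimum at the product end of the path. The calculation gives a reaction energy in electronic energy between the minima at the two ends of the path at B3LYP-D3(BJ)/def2-SVP in the gas phase that comes to 25.1 kcal/mol.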